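Bonds to keep track of, in `c1nc[c:7]([N:3]=[N+:9]=[N-:5])[n:8]c1C1CCC1>>c1nc[c:7]2[n:3][n:9][n:5][n:8]2c1C1CCC1`: N8-N5 forms, and no bond is drawn as breaking. N5 is the end nitrogen of the azide chain, which hangs on C7 through N3, with N9 in the middle. As drawn, N9 carries the formal plus charge and N5 the formal minus. N8 is the ring nitrogen bonded to C7. Closing N8-N5 therefore makes a five-membered ring of C7, N3, N9, N5 and N8, fused to the six-membered ring, and the product as drawn carries no formal charges. The cyclobutyl group stays on the ring carbon next to N8 and takes no part in the drawn change.

The step drawn here, read from left to right, is an azide-tetrazole ring closure.

The saddle point and the minima on both sides were optimised at B3LYP-D3(BJ)/def2-SVP, and every other level here is a single point on those structures. Open questions for later me: how high is the barrier at each level? How far does each single-point barrier lie from the value at the level of the geometry? On which side of zero does the reaction energy land each time?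

Here the level is B3LYP-D3(BJ)/def2-SVP in the gas phase, energies are told in electronic energy and a barrier is measured from the reactant at its lowest located minimum, save where something else is named.

Start with the barriers. The step has a barrier that comes to 20.6 kcal/mol in electronic energy above the reactant at its lowest located minimum at B3LYP-D3(BJ)/def2-SVP in the gas phase. On the same structures, the next single point has a barrier that comes to 20.8 kcal/mol in electronic energy above the reactant at its lowest located minimum at M06-2X/6-31G(d)//B3LYP-D3(BJ)/def2-SVP in the gas phase. The remaining single point shows a barrier that comes to 23.4 kcal/mol in electronic energy above the reactant at its lowest located minimum at M06-2X/def2-TZVP//B3LYP-D3(BJ)/def2-SVP in the gas phase.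

Now the product against the reactant. The optimised minima come out with a 1.9 kcal/mol reaction energy in electronic energy between the reactant and the product, each at its lowest located minimum at B3LYP-D3(BJ)/def2-SVP in the gas phase. The next single point assigns the same pair a -4.7 kcal/mol reaction energy in electronic energy between the reactant and the product, each at its lowest located minimum at M06-2X/6-31G(d)//B3LYP-D3(BJ)/def2-SVP in the gas phase. The remaining one assigns them a -1.4 kcal/mol reaction energy in electronic energy between the reactant and the product, each at its lowest located minimum at M06-2X/def2-TZVP//B3LYP-D3(BJ)/def2-SVP in the gas phase.

Then the shifts in the barrier against the level of the geometry, taken in the same order. Going from B3LYP-D3(BJ)/def2-SVP to M06-2X/6-31G(d)//B3LYP-D3(BJ)/def2-SVP, in electronic energy in the gas phase, moves the barrier, counted from the reactant at its lowest located minimum, by 0.2 kcal/mol: the two values count as about the same. Going from B3LYP-D3(BJ)/def2-SVP to M06-2X/def2-TZVP//B3LYP-D3(BJ)/def2-SVP, in electronic energy in the gas phase, raises the barrier, counted from the reactant at its lowest located minimum, by 2.8 kcal/mol.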